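How far can one group, swapped on one ring carbon, move a barrier? Start from the methoxycarbonyl member, drawn with its labels: `COC(=O)[C:7]1=[CH:2][CH:8]=[CH:5][CH2:3][S:6]1>>COC(=O)[C:7](/[CH:2]=[CH:8]\[CH:5]=[CH2:3])=[S:6]`. The trimethylsiloxy member carries the same labels: `C[Si](C)(C)O[C:7]1=[CH:2][CH:8]=[CH:5][CH2:3][S:6]1>>C[Si](C)(C)O[C:7](/[CH:2]=[CH:8]\[CH:5]=[CH2:3])=[S:6]`. Each reactant is a six-membered ring holding one sulfur atom and two carbon-carbon double bonds. Reading the drawings: S6-C3 breaks and the ring opens. S6-C7 rises to a double bond, C3-C5 rises to a double bond, C8-C2 rises to a double bond, C5-C8 drops to a single bond, and C2-C7 drops to a single bond.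

The one thing changed is the group on C7. C7 is bonded to S6, one end of the breaking bond, so the group sits next to an atom that loses a bond. Methoxycarbonyl is attached to C7 through carbon, trimethylsiloxy through oxygen. Open for now: does the barrier move, and which way? At the saddle point, how far has S6-C3 come, and how long is it? Where does each step end?

Before any number, a note on terms: what follows is electronic energy at ωB97M-V/def2-TZVP on geometries from B3LYP-D3(BJ)/def2-SVP in the gas phase wherever nothing else is named, with each barrier counted from the reactant at its lowest located minimum. In the calculation, from the methoxycarbonyl member to the trimethylsiloxy member the barrier in electronic energy above the reactant at its lowest located minimum at ωB97M-V/def2-TZVP//B3LYP-D3(BJ)/def2-SVP in the gas phase goes down by 9.4 kcal/mol, from 35.8 kcal/mol to 26.4 kcal/mol.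

Now the two saddle points, beginning with the one bond that breaks. The bond orders are of Wiberg's kind, in the IAO basis, at B3LYP-D3(BJ)/def2-SVP. How much of its change has S6-C3 made there? The share of its change in bond order that S6-C3 has made at the transition state of the trimethylsiloxy member, 63%, is smaller than that at the transition state of the methoxycarbonyl member, 77%. Along the path, the transition state is late in both members.

Where each step ends comes next: the open chain `[CH2:3]=[CH:5]/[CH:8]=[CH:2]\[C:7](=[S:6])C(=O)OC` for the methoxycarbonyl member and `[CH2:3]=[CH:5]/[CH:8]=[CH:2]\[C:7](=[S:6])O[Si](C)(C)C` for the trimethylsiloxy member, each with a carbon-sulfur double bond at C7. The calculation has it that the reaction energy in electronic energy between the reactant and the product, each at its lowest located minimum at ωB97M-V/def2-TZVP//B3LYP-D3(BJ)/def2-SVP in the gas phase for the methoxycarbonyl member, 25.3 kcal/mol, is higher than that for the trimethylsiloxy member, 7.0 kcal/mol.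

Back to the saddle points for the length of the breaking bond. The optimised structures have it that S6-C3 at the transition state of the trimethylsiloxy member, 2.44 Å, is shorter than that bond at the transition state of the methoxycarbonyl member, 2.64 Å.

Does the barrier go along with this distance?

In this pair the lower barrier in electronic energy above the reactant at its lowest located minimum at ωB97M-V/def2-TZVP//B3LYP-D3(BJ)/def2-SVP in the gas phase goes with the shorter S6-C3 distance at the transition state.

One more barrier pair for these notes. Computed on the same structures, the barrier in electronic energy above the reactant at its lowest located minimum at B3LYP-D3(BJ)/def2-SVP in the gas phase for the methoxycarbonyl member, 28.5 kcal/mol, is higher than that for the trimethylsiloxy member, 18.8 kcal/mol.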